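`CC(C)(C)O[C@@H:5]1[C:4](C)=[CH:9][O:1]1`

The bonds to be made and broken, O1-C5, O1-C9, C4-C5 and C9-C4, all belong to the ring of `CC(C)(C)O[C@@H:5]1[C:4](C)=[CH:9][O:1]1>>CC(C)(C)O/[CH:5]=[C:4](\C)[CH:9]=[O:1]`. The step drawn here, read from left to right, is a four-electron ring opening of a 2H-oxete.

The molecule on the left is a four-membered ring of three carbons and one oxygen. Going round it, O1 is joined to C9, C9 is double-bonded to C4, C4 is joined to C5, and C5 is joined back to O1. C5 is the saturated ring carbon. It carries one hydrogen and a tert-butoxy group, which puts two oxygens on that carbon: the ring oxygen O1 and the oxygen of the ether group. It is drawn as a stereocentre with one defined configuration. C4 carries a methyl group and no hydrogen. C9 carries one hydrogen. O1 has nothing outside the ring. No atom bears a formal charge, and there is no second reactant: the two sides of the arrow are isomers.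

O1-C5 breaks, and that opens the ring. O1-C9 rises to a double bond. C4-C5 rises to a double bond. C9-C4 drops to a single bond. All four of these bonds join atoms that are already neighbours on the left, and no hydrogen changes its place. The link from C5 to the tert-butoxy oxygen stays as drawn, and so does the methyl group on C4.

The product is an open chain with two new functions: an aldehyde, with C9 as its carbon and O1 as its carbonyl oxygen, and an enol ether across C4 and C5. The tert-butoxy group and the methyl group are drawn on the same side of the new carbon-carbon double bond, and C5 is no longer a stereocentre.

Both barriers count from the reactant at its lowest located minimum, at B3LYP-D3(BJ)/def2-SVP, with geometries and harmonic frequencies of that level, as an ideal gas at 298.15 K and 1 atm; in this class one molecule passes through the saddle point. From electronic to Gibbs free energy a barrier adds three changes: zero-point energy, thermal enthalpy, and entropy times minus the temperature. In electronic energy 11.3 kcal/mol, in free energy 10.0 kcal/mol: this reaction's correction comes to -1.3 kcal/mol. By itself the entropy term is -0.2 kcal/mol: on one molecule's way to the saddle point, translation and nearly all rotation stay as they were. 212 reactions counted for the class: a median correction of -1.9 kcal/mol, four in five between -2.6 kcal/mol and -1.0 kcal/mol; here it lies inside that range. For a further reaction of the class: its electronic barrier less 1.9 kcal/mol, margin 0.9 kcal/mol: enough in at least four of five counted reactions. Here: 9.4 kcal/mol with the median correction, 10.0 kcal/mol by the calculation: 0.6 kcal/mol apart, inside the margin.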